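What happens to the atoms of this four-membered ring when it comes apart, and how high is the barrier of that step?

Let us read the groups off the step as drawn: `c1ccc([C@@H:8]2[N:2]=[CH:4][CH2:1]2)nc1>>c1ccc(/[CH:8]=[N:2]\[CH:4]=[CH2:1])nc1`. As drawn, from left to right, this step is a four-electron ring opening of a 1-azetine.

The reactant is a neutral four-membered ring of three carbons and one nitrogen, and it carries a single substituent. That substituent is a pyridyl ring, joined through the ring carbon next to the pyridine nitrogen, and it stands on C8. C8 also bears one hydrogen and is a stereocentre, with N2 and C1 as its neighbours in the small ring. N2 carries no hydrogen: it is joined to C8 by a single bond and to C4 by a double bond. C4 is an imine carbon with one hydrogen. C1 is a methylene group that links C4 back to C8.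

Now the changes. C1-C8 breaks, and it is the one bond that breaks. C1-C4 rises to a double bond, N2-C8 rises to a double bond, and C4-N2 drops to a single bond. Every hydrogen stays on the atom that held it, and the bonds of the pyridine ring are the same on both sides.

The product is an open chain with two new double bonds. C8 is now an imine carbon holding the pyridyl ring and its hydrogen, and it is no longer a stereocentre, while C1 is a terminal methylene end. The product is drawn with the pyridyl ring and C4 cis across N2-C8.

Gas phase, electronic energies, barriers from the reactant at its lowest located minimum; the geometries come from B3LYP-D3(BJ)/def2-SVP. At B3LYP-D3(BJ)/def2-SVP this step's barrier is 34.3 kcal/mol, at ωB97M-V/def2-TZVP 38.7 kcal/mol: a move by +4.4 kcal/mol. For that change the class's median is +3.7 kcal/mol over 328 steps computed alike; eight of ten lie between +2.7 kcal/mol and +5.3 kcal/mol; this step lies inside that span. A next step of this class computed alike: its barrier at B3LYP-D3(BJ)/def2-SVP plus the class's median, give or take 1.6 kcal/mol, is what to expect at ωB97M-V/def2-TZVP: it held in eight of ten or more of these steps. This step's own sum, 38.0 kcal/mol, misses its barrier at ωB97M-V/def2-TZVP by 0.7 kcal/mol: within the allowance.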